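Question: for the step `c1ccc([N+:8](=[CH2:1])[O-:7])cc1.C1CC1[CH:9]=[CH2:3]>>c1ccc([N:8]2[CH2:1][C@H:9](C3CC3)[CH2:3][O:7]2)cc1`, how high is the barrier at each level of theory used here, and what does each change of level do to it?

Answer: C1-C9 and O7-C3 are the two bonds that have to form. C1-N8 drops to a single bond, and C9-C3 drops to a single bond. On the left side, C1 is the methylene end of the nitrone, bonded to N8, and N8 carries the phenyl group and O7. On the alkene, C9 carries the cyclopropyl group and C3 is the methylene end. The product is a ring of five atoms, running N8, C1, C9, C3, O7, with the phenyl group still on N8 and the cyclopropyl group still on C9. As drawn, from left to right, this step is a 1,3-dipolar cycloaddition of a nitrone to an alkene.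

The saddle point and the minima on both sides were optimised at B3LYP-D3(BJ)/def2-SVP, the geometry's own level; every other level here is a single point on those geometries. At that saddle point the reacting atoms form a ring of five atoms, and its shape is endo. Two questions are open. What does each step away from the geometry's own level do to the barrier? And how high is the barrier at each level? What follows is electronic energy at B3LYP-D3(BJ)/def2-SVP in the gas phase, with each barrier counted from the separated molecules, wherever nothing else is named.

Take the basis set first, with the functional kept: in electronic energy in the gas phase, the change from B3LYP-D3(BJ)/def2-SVP to B3LYP-D3(BJ)/def2-TZVP//B3LYP-D3(BJ)/def2-SVP raises the barrier, counted from the separated molecules, by 4.8 kcal/mol. A second functional enters next, on two basis sets. For the first of these, in electronic energy in the gas phase, the change from B3LYP-D3(BJ)/def2-SVP to M06-2X/6-311+G(d,p)//B3LYP-D3(BJ)/def2-SVP raises the barrier, counted from the separated molecules, by 4.7 kcal/mol. For the other, in electronic energy in the gas phase, the change from B3LYP-D3(BJ)/def2-SVP to M06-2X/def2-TZVP//B3LYP-D3(BJ)/def2-SVP raises the barrier, counted from the separated molecules, by 6.6 kcal/mol. A third functional comes last, on the basis set of the geometry's own level: in electronic energy in the gas phase, the change from B3LYP-D3(BJ)/def2-SVP to PBE0-D3(BJ)/def2-SVP//B3LYP-D3(BJ)/def2-SVP lowers the barrier, counted from the separated molecules, by 1.3 kcal/mol.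

Now the barriers themselves, level by level, in the same order. On the geometries optimised at B3LYP-D3(BJ)/def2-SVP, the saddle point's and those of the minima on both sides, the barrier in electronic energy above the separated molecules in the gas phase comes to 5.0 kcal/mol at B3LYP-D3(BJ)/def2-SVP, 9.8 kcal/mol at B3LYP-D3(BJ)/def2-TZVP, 9.7 kcal/mol at M06-2X/6-311+G(d,p), 11.6 kcal/mol at M06-2X/def2-TZVP and 3.7 kcal/mol at PBE0-D3(BJ)/def2-SVP.

The other end of the path remains: the ring `c1ccc(N2C[C@H](C3CC3)CO2)cc1` against the separate molecules `C=[N+]([O-])c1ccccc1` and `C=CC1CC1`. The geometry's own level puts the step at a reaction energy of -35.3 kcal/mol in electronic energy between the separate, relaxed molecules of the two sides at B3LYP-D3(BJ)/def2-SVP in the gas phase. The same functional on the second basis set gives a reaction energy of -27.8 kcal/mol in electronic energy between the separate, relaxed molecules of the two sides at B3LYP-D3(BJ)/def2-TZVP//B3LYP-D3(BJ)/def2-SVP in the gas phase. The second functional comes to a reaction energy of -38.9 kcal/mol in electronic energy between the separate, relaxed molecules of the two sides at M06-2X/6-311+G(d,p)//B3LYP-D3(BJ)/def2-SVP in the gas phase. On its other basis set it comes to a reaction energy of -36.9 kcal/mol in electronic energy between the separate, relaxed molecules of the two sides at M06-2X/def2-TZVP//B3LYP-D3(BJ)/def2-SVP in the gas phase. The third functional closes the series with a reaction energy of -43.3 kcal/mol in electronic energy between the separate, relaxed molecules of the two sides at PBE0-D3(BJ)/def2-SVP//B3LYP-D3(BJ)/def2-SVP in the gas phase.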